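The drawing is the place to start: `C[C:1]([CH3:5])=[C:8](C)/[CH:6]=[N:2]/C(F)F>>C[C:1](=[CH2:5])/[C:8](C)=[CH:6]\[NH:2]C(F)F`. On the left, C1 carries two methyl groups, and one of them is C5, the carbon that holds H5. C1 is double-bonded to C8, which has a methyl group of its own and also the imine carbon C6. C6 is double-bonded to N2, and N2 carries the difluoromethyl group. On the right, C5 is a methylene end on C1, and N2 holds the former H5 next to its difluoromethyl group. H5-N2 forms and H5-C5 breaks. C5-C1 rises to a double bond and C8-C6 rises to a double bond, while C1-C8 drops to a single bond and C6-N2 drops to a single bond.

As drawn, from left to right, this step is a [1,5] sigmatropic shift of hydrogen from a methyl group, cis to the imine carbon and facing the lone pair of nitrogen, to the nitrogen of a 1-azadiene, giving a dienamine.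

One would expect all of this to happen through a single cyclic arrangement of C5, C1, C8, C6, N2 and H5. The path should then run in one stage, with no intermediate. The forecaster reasoned that H5 would stand roughly midway between C5 and N2, so neither bond to it should change clearly before the other. The forecaster mistook the methyl carbon-hydrogen bond, which is in fact allylic, for a strong and unactivated one, and so judged that the barrier should be high. The forecaster reasoned that the difluoromethyl group would make N2 a poorer acceptor for H5, and it expected a transition state near the middle of the transfer.

For the numbers ahead, the level is B3LYP-D3(BJ)/def2-SVP in the gas phase, the energies are given in electronic energy and a barrier is counted from the minimum at the reactant end of the path, unless something else is named. Bond orders are Wiberg bond orders in the IAO basis and charges are IAO charges.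

Where does the transition state lie? The transition state lies at 48% of the stretch of the path in which the bonds change. The atom to watch there is H5, between C5 and N2: once 48% of the stretch of the path in which the bonds change lies behind, the electronic energy at B3LYP-D3(BJ)/def2-SVP in the gas phase has come to 23.6 kcal/mol above the minimum at the reactant end of the path; H5-N2 measures 1.34 Å (bond order 0.43), H5-C5 measures 1.38 Å (0.44). The blind forecast that the transition state would be central holds: early or late is judged here by the bond orders: on average the two forming and breaking bonds have come 51% of their way at the transition state (early under 40%, late over 60%), which makes it central; the place on the way, in per cent of the stretch, is a second measure.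

How high is the climb? The calculation gives a barrier of 27.7 kcal/mol above the minimum at the reactant end of the path, in electronic energy at ωB97M-V/def2-TZVP//B3LYP-D3(BJ)/def2-SVP in the gas phase. The path's own figure is a barrier of 23.6 kcal/mol above the minimum at the reactant end of the path, in electronic energy at B3LYP-D3(BJ)/def2-SVP in the gas phase. The blind forecast of 33.0 kcal/mol for the barrier in electronic energy above the minimum at the reactant end of the path at B3LYP-D3(BJ)/def2-SVP in the gas phase came out 9.4 kcal/mol too high.

Do H5-N2 and H5-C5 change together or one after the other? H5-C5 and H5-N2 are about equally far along at the transition state. Along the stretch, H5-N2 has made half of its change by 49% of the stretch of the path in which the bonds change, and H5-C5 has made half of its change by 47% of that stretch. On the sequence: the blind forecast that the two bonds would change together along the path is left without a verdict here.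

The forecast that the path would run in one stage holds: the path has a single stage.

Then look again at H5-N2 and H5-C5: once 74% of the stretch of the path in which the bonds change lies behind, the electronic energy at B3LYP-D3(BJ)/def2-SVP in the gas phase has come to 12.4 kcal/mol above the minimum at the reactant end of the path; H5-N2 measures 1.05 Å (bond order 0.77), H5-C5 measures 1.74 Å (0.11).

The path goes on beyond the point at 74% of that stretch: the energy there is still 12.5 kcal/mol above the minimum at the product end of the path. Overall the step shows a -0.1 kcal/mol reaction energy between the minima at the two ends of the path, in electronic energy at B3LYP-D3(BJ)/def2-SVP in the gas phase.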